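In `CC[C:5](C)=[N+:8]=[N-:1].O=C(C(F)(F)F)[CH:2]=[CH2:7]>>CC[C@@:5]1(C)[N:8]=[N:1][C@H:2](C(=O)C(F)(F)F)[CH2:7]1` the bonds to be made are C5-C7 and N1-C2. As drawn, from left to right, this step is a 1,3-dipolar cycloaddition of a diazo compound to an alkene. In the diazo compound, C5 carries a methyl group and an ethyl group, has no hydrogen, and is joined by a double bond to N8. N8 bears the formal plus charge and is joined by a double bond to the terminal N1, which bears the formal minus charge. The alkene partner is a ketone with a vinyl group on its carbonyl carbon. Its terminal carbon C7 is a methylene end with two hydrogens, and C2 carries one hydrogen and the carbonyl carbon. That carbonyl carbon also bears the oxygen and a trifluoromethyl group. C5-C7 is the new bond between the diazo carbon and the methylene end, and N1-C2 is the new bond between the terminal nitrogen and the carbon next to the carbonyl group. No bond breaks outright in this step. C5-N8 drops to a single bond, and C7-C2 drops to a single bond. N1 and N8 are joined by a double bond in the drawings on both sides of the arrow, and the product carries neither formal charge. At the saddle point the reacting atoms form a ring of five atoms, and the ketone's carbonyl group there is s-cis to the reacting C7-C2 double bond. New in the product is a five-membered ring with its two nitrogens side by side: C5 now bears the methyl group, the ethyl group, N8 and C7, and C2 bears its hydrogen, the trifluoroacetyl group, N1 and C7, each centre drawn with a defined configuration. Gas phase, electronic energies, barriers from the complex of the two partners; the geometries come from B3LYP-D3(BJ)/def2-SVP. From the separated molecules this step's barrier at B3LYP-D3(BJ)/def2-SVP reads -4.2 kcal/mol: the minus sign means that the saddle point lies below them; they first bind to a complex 8.8 kcal/mol below them, and from that complex the barriers here are counted. The depth of the complex is no sharp number here: in a double-zeta basis close partners borrow each other's basis functions, and that lowers both the complex and the transition state by a few kcal/mol against the separated molecules. At B3LYP-D3(BJ)/def2-SVP this step's barrier is 4.6 kcal/mol, at ωB97M-V/def2-TZVP 5.4 kcal/mol: a move by +0.8 kcal/mol. Among the 674 steps of its class computed alike the median move is +2.0 kcal/mol; between +1.0 kcal/mol and +3.0 kcal/mol lie eight of ten: this step lies under the lower end of that span. The barrier at B3LYP-D3(BJ)/def2-SVP with the class's median added came within 1.0 kcal/mol of the barrier at ωB97M-V/def2-TZVP in eight of ten or more of these steps: allow for as much on a next step of the class. For this step the sum is 6.6 kcal/mol and the barrier at ωB97M-V/def2-TZVP 5.4 kcal/mol: 1.2 kcal/mol apart, outside the allowance; with nothing added the two barriers lie 0.8 kcal/mol apart; this step is itself among the 674 steps counted.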